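The forecaster could see the structures, the bonds that change, the level and the medium; it could see no number of the calculation. The reaction as drawn is `c1ccc([C:3]#[N+:2][S-:1])cc1.C[C:6]#[C:4]C(F)(F)F>>C[c:6]1[c:3](-c2ccccc2)[n:2][s:1][c:4]1C(F)(F)F`. As drawn, from left to right, this step is a 1,3-dipolar cycloaddition of a nitrile sulfide to an alkyne. Partner A is `[S-:1][N+:2]#[C:3]c1ccccc1`, which bears S1, N2 and C3, and partner B is `C[C:6]#[C:4]C(F)(F)F`, which bears C4 and C6.

In partner A, S1 is bonded to N2, N2 is joined by a triple bond to C3, and C3 carries the phenyl ring. N2 bears a formal positive charge and S1 a formal negative one. In partner B, a triple bond joins C6 and C4; C6 carries the methyl group and C4 the trifluoromethyl group. Two bonds form, C3-C6 and S1-C4. The drawn product has a five-membered ring that bears the phenyl, methyl and trifluoromethyl groups.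

The forecaster reasoned that this ring would bring stabilisation and that partner A would be a high-energy species. It concluded that the step should be strongly downhill and that the saddle point should be early, with both forming bonds still long. The forecaster reasoned that the large covalent radius of sulfur would make S1-C4 the longer contact. It expected C3-C6, a bond between two carbons, to be the shorter one, and it guessed a figure for each. The forecaster judged that the barrier should include the free-energy cost of bringing two molecules together, and it guessed a figure for that too.

What follows is free energy (harmonic, 1 atm) at ωB97M-V/def2-TZVP on geometries from B3LYP-D3(BJ)/def2-SVP in the gas phase, with each barrier counted from the separated molecules, wherever nothing else is named. Over the whole step the calculation gives a reaction energy of -67.5 kcal/mol at ωB97M-V/def2-TZVP//B3LYP-D3(BJ)/def2-SVP in the gas phase, in free energy (harmonic, 1 atm), between the separate, relaxed molecules of the two sides. The path runs in one stage. Taken in electronic energy, the climb to the saddle point comes to a 7.8 kcal/mol barrier at B3LYP-D3(BJ)/def2-SVP in the gas phase, in electronic energy, above the separated molecules. The 12.7 kcal/mol of electronic energy to distort partner A, the 11.3 kcal/mol of electronic energy to distort partner B and the electronic interaction energy of -16.2 kcal/mol between them add up to the barrier of 7.8 kcal/mol in electronic energy above the separated molecules at B3LYP-D3(BJ)/def2-SVP in the gas phase. Turning to free energy, the calculation arrives at a 22.6 kcal/mol barrier at ωB97M-V/def2-TZVP//B3LYP-D3(BJ)/def2-SVP in the gas phase, in free energy (harmonic, 1 atm), above the separated molecules. The blind forecast of 24.0 kcal/mol for the barrier in free energy (harmonic, 1 atm) above the separated molecules at ωB97M-V/def2-TZVP//B3LYP-D3(BJ)/def2-SVP in the gas phase lies 1.4 kcal/mol over the calculated value and counts as a hit.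

What do the forming bonds look like at that point? The optimised saddle point has a C3-C6 distance of 2.39 Å at the transition state. The forecast of 2.25 Å for C3-C6 is 0.14 Å shorter than the calculated value and counts as a hit. On the sulfur side, the same structure has an S1-C4 distance of 2.60 Å. The forecast of 2.55 Å for S1-C4 is 0.05 Å shorter than the calculated value and counts as a hit. For comparison, the ring in the computed path closes with a C3-C6 distance of 1.45 Å at the product end of the path and an S1-C4 distance of 1.73 Å.

By bond order is meant the Wiberg bond order in the IAO basis, by charge the IAO charge, at B3LYP-D3(BJ)/def2-SVP. The two bonds drawn as triple in the reactants appear at the saddle point with a bond order of 2.18 for C3-N2 at the transition state and a bond order of 2.51 for C6-C4. Between the partners, partner A has given up 0.12 e of charge at the transition state, and partner B has taken up 0.12 e of charge at the transition state. The terminal sulfur of partner A shows a charge of -0.07 e on S1 at the reactant end of the path and a charge of 0.09 e on S1 at the transition state. On the orbital side, the gap from the HOMO of partner A to the LUMO of partner B at B3LYP-D3(BJ)/def2-SVP, 5.8 eV, is smaller than the gap from the HOMO of partner B to the LUMO of partner A at B3LYP-D3(BJ)/def2-SVP, 6.2 eV.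

How far have the two forming bonds come? The bond order of C3-C6 at the transition state, 0.20, and that of S1-C4, 0.24, are about the same. C3-C6 stands at 17% of its change in bond order at the transition state, and S1-C4 stands at 21% of its change in bond order. S1-C4 and C3-C6 are about equally far along at the transition state, with a synchronicity of 0.89 at the transition state. On average the two forming bonds stand at 19% of their change in bond order at the transition state. The blind forecast that the transition state would be early holds: the saddle point is early.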